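`C[B:6](C)[CH2:1][C:2](c1ccc(C#N)cc1)=[O:4]`

Bonds to make and break: B6-O4 has to form and B6-C1 has to break, while C1-C2 and C2-O4 change order, in `C[B:6](C)[CH2:1][C:2](c1ccc(C#N)cc1)=[O:4]>>C[B:6](C)[O:4][C:2](c1ccc(C#N)cc1)=[CH2:1]`.

As drawn, from left to right, this step is a 1,3-shift of boron from carbon to oxygen in an alpha-boryl ketone.

Reactant, atom by atom, for later me. It is a ketone with a boron atom on the carbon next to the carbonyl. B6 carries two methyl groups and C1, so it has three carbon neighbours and nothing else. C1 is a methylene: two hydrogens, plus B6 and C2. C2 is the carbonyl carbon, double-bonded to O4, and its third neighbour is a benzene ring. That ring carries a cyano group para to C2. O4 has C2 as its sole neighbour. No atom in either structure carries a formal charge.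

Connectivity to keep in mind: B6 and O4 have no bond in the reactant. The chain reads B6, C1, C2, O4, so boron has to end up on the other end of that chain.

Now the changes, one at a time. B6-O4 forms, a new boron-oxygen bond. B6-C1 breaks, and with it the boron-carbon bond to the methylene is lost. C1-C2 rises to a double bond. C2-O4 drops to a single bond. The two methyl groups on B6, the two hydrogens on C1, the ring on C2 and the cyano group are untouched: none of their bonds changes.

What is new in the product: B6 now bears O4 beside its two methyl groups, O4 links B6 to C2, and C1 is a methylene end double-bonded to C2.

Both barriers count from the reactant at its lowest located minimum, at B3LYP-D3(BJ)/def2-SVP in the gas phase, with geometries and harmonic frequencies of that level; in this class one molecule passes through the saddle point.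

Added here is the change in zero-point energy, the energy that a molecule's vibrations keep even at absolute zero.

The barrier goes from 10.0 kcal/mol in electronic energy to 9.9 kcal/mol with zero-point energy: by -0.1 kcal/mol.

Four in five of 59 counted reactions of the class show a correction from -2.0 kcal/mol to -0.1 kcal/mol, median -0.8 kcal/mol.

Taking 0.8 kcal/mol off the electronic barrier of each of these reactions gave the one with zero-point energy to within 1.2 kcal/mol in at least four cases in five: the margin to keep.

Here: 10.0 kcal/mol less 0.8 kcal/mol leaves 9.2 kcal/mol, against 9.9 kcal/mol computed: 0.7 kcal/mol apart, inside the margin.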